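`FC(F)[C:5]1=[CH:3][C:7](=[O:1])[C:8](=[O:9])[O:10]1>>FC(F)[C:5]([CH:3]=[C:7]=[O:1])=[O:10].[C-:8]#[O+:9]`

`c1coc([C:5]2=[CH:3][C:7](=[O:1])[C:8](=[O:9])[O:10]2)n1>>c1coc([C:5]([CH:3]=[C:7]=[O:1])=[O:10])n1.[C-:8]#[O+:9]`

One class holds both reactions shown: taken from left to right as drawn, either one is a loss of carbon monoxide from a furan-2,3-dione to an alpha-oxoketene.

The difluoromethyl member and the oxazol-2-yl member differ in one group, the one on C5: a difluoromethyl group in the first, an oxazol-2-yl group in the second. The left-hand side of each reaction is a single molecule built on a five-membered ring. The ring runs through C5, C3, C7, C8 and O10, with O1 on C7 and O9 on C8 as carbonyl oxygens. The right-hand side of each reaction holds two molecules, an open-chain alpha-oxoketene and carbon monoxide. Two bonds break, the same pair in both members: O10-C8 and C8-C7. C8-O9 rises to a triple bond, and these two atoms make up the carbon monoxide. O10-C5 rises to a double bond, the ketone carbonyl of the alpha-oxoketene. C7-C3 rises to a double bond, which completes the ketene unit of C3, C7 and O1. C3-C5 drops to a single bond. The changed group stands on C5 on both sides, directly on an atom whose bonds change: a ring carbon on the left-hand side, the ketone carbon on the right-hand side. C8, the shared end of both broken bonds, lies further off, beyond O10.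

What is compared throughout is the electronic reaction energy at B3LYP-D3(BJ)/def2-SVP; the same structures, those optimised in the gas phase, are used in both media; right-hand side less left-hand side, taken between the separate, relaxed molecules of the two sides: that is either member's reaction energy; lower means more negative or less positive, and a lower member is named only where the two differ by more than 1.0 kcal/mol. The difluoromethyl member has a reaction energy of 16.5 kcal/mol in the gas phase, the oxazol-2-yl member one of 18.5 kcal/mol; the difluoromethyl member's reaction energy is the lower of the two, by 2.0 kcal/mol. The difluoromethyl member's reaction energy in a conductor-like polarizable continuum model of acetonitrile amounts to 18.0 kcal/mol, the oxazol-2-yl member's to 20.2 kcal/mol; the difluoromethyl member's reaction energy is the lower of the two, by 2.2 kcal/mol. The oxazol-2-yl member's reaction energy less the difluoromethyl member's equals the energy of an exchange on paper, in which the oxazol-2-yl member's reaction runs forwards and the difluoromethyl member's backwards. On going from the gas phase to the conductor-like model of acetonitrile the reaction energy of the difluoromethyl member shifts by +1.5 kcal/mol, the one of the oxazol-2-yl member by +1.7 kcal/mol; the difference was +2.0 kcal/mol and becomes +2.2 kcal/mol: a change of 0.2 kcal/mol. From 235 reactions of this class 341 pairs were formed and counted: this change of medium shifts a reaction energy by 1.7 kcal/mol and the difference within a pair by 0.4 kcal/mol, median sizes; in eight pairs out of ten the difference changes by at most 1.0 kcal/mol; a lower member can be named in the gas phase in 196 pairs: in the conductor-like model of acetonitrile the same member is lower in 185, the other in 1, and the call is too close in 10; this pair was itself counted. Given a further pair from this class, take the difference in the conductor-like model of acetonitrile to be its value in the gas phase: within 1.0 kcal/mol of that value eight times out of ten; the lower member stays the lower in 185 of 196 pairs that can be ranked; for a single reaction energy the median shift is 1.7 kcal/mol, two times the difference's 0.4 kcal/mol or more; the counts compare one setting with the other and give no verdict on the continuum model. This pair's own difference changes by 0.2 kcal/mol between the two settings, within the rule's 1.0 kcal/mol; and the difluoromethyl member keeps the lower reaction energy from the gas phase to the conductor-like model of acetonitrile.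

How often such an estimate holds was counted on some computed cases of the class; for further cases it may hold less often.

With the geometries unchanged, a better level, ωB97M-V/def2-TZVP, gives gas-phase reaction energies of +9.9 kcal/mol for the difluoromethyl member and +10.4 kcal/mol for the oxazol-2-yl member. By those values the two reaction energies are too close to rank. In acetonitrile, by the same solvent shifts as above, they become +11.4 kcal/mol for the difluoromethyl member and +12.1 kcal/mol for the oxazol-2-yl member, so there the two reaction energies are too close to rank.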